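In `CC(C)[C:2]#[N+:4][CH-:6][C:3](C(C)(C)C)=[O:8]>>CC(C)[c:2]1[n:4][cH:6][c:3](C(C)(C)C)[o:8]1`, the one bond that has to be made is C2-O8, and no bond is drawn as breaking. C3-O8 drops to a single bond, and C6-C3 rises to a double bond. C2-N4 is drawn triple on the left and double in the ring on the right. As drawn, from left to right, this step is a ring closure of a C-acyl nitrile ylide to an oxazole. C2 carries the isopropyl group and C3 the tert-butyl group. The reactant bears formal charges, plus on N4 and minus on C6, and the product bears none. The product contains a five-membered ring.

How high is the barrier to this closure? How far does the number move from one kind of energy to the next? From which point is it counted?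

The setting, unless another is named: electronic energy, ωB97M-V/def2-TZVP//B3LYP-D3(BJ)/def2-SVP, the gas phase, with a barrier measured from the reactant at its lowest located minimum. For the closure, the calculation finds a barrier of 0.0 kcal/mol above the reactant at its lowest located minimum, in electronic energy at ωB97M-V/def2-TZVP//B3LYP-D3(BJ)/def2-SVP in the gas phase. Zero-point energy is the vibrational energy that a molecule retains in its lowest vibrational state, even at absolute zero. With that term included, the step shows a barrier of -0.3 kcal/mol above the reactant at its lowest located minimum, in electronic energy with zero-point energy at ωB97M-V/def2-TZVP//B3LYP-D3(BJ)/def2-SVP in the gas phase. At B3LYP-D3(BJ)/def2-SVP in the gas phase, electronic energy with zero-point energy in place of electronic energy moves the barrier, counted from the reactant at its lowest located minimum, by 0.3 kcal/mol: the two values count as about the same. Enthalpy is the next kind of energy, and here the step shows a barrier of -0.8 kcal/mol above the reactant at its lowest located minimum, in enthalpy at ωB97M-V/def2-TZVP//B3LYP-D3(BJ)/def2-SVP in the gas phase. At B3LYP-D3(BJ)/def2-SVP in the gas phase, enthalpy in place of electronic energy moves the barrier, counted from the reactant at its lowest located minimum, by 0.8 kcal/mol: the two values count as about the same. Free energy comes next, and the harmonic treatment yields a barrier of 0.5 kcal/mol above the reactant at its lowest located minimum, in free energy (harmonic, 1 atm) at ωB97M-V/def2-TZVP//B3LYP-D3(BJ)/def2-SVP in the gas phase. At B3LYP-D3(BJ)/def2-SVP in the gas phase, free energy (harmonic, 1 atm) in place of electronic energy moves the barrier, counted from the reactant at its lowest located minimum, by 0.5 kcal/mol: the two values count as about the same. Treating the low modes after Grimme yields a barrier of 0.2 kcal/mol above the reactant at its lowest located minimum, in free energy (low modes after Grimme, 1 atm) at ωB97M-V/def2-TZVP//B3LYP-D3(BJ)/def2-SVP in the gas phase. At B3LYP-D3(BJ)/def2-SVP in the gas phase, free energy (low modes after Grimme, 1 atm) in place of electronic energy moves the barrier, counted from the reactant at its lowest located minimum, by 0.2 kcal/mol: the two values count as about the same. With the other standard state, the two treatments yield a barrier of 0.5 kcal/mol above the reactant at its lowest located minimum, in free energy (harmonic, 1 M) at ωB97M-V/def2-TZVP//B3LYP-D3(BJ)/def2-SVP in the gas phase and a barrier of 0.2 kcal/mol above the reactant at its lowest located minimum, in free energy (low modes after Grimme, 1 M) at ωB97M-V/def2-TZVP//B3LYP-D3(BJ)/def2-SVP in the gas phase.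

The starting point of the count remains. The reactant is one molecule. The path begins in a minimum at its reactant end, and this minimum is a starting point of its own. Counted from there, the closure has a barrier of 0.0 kcal/mol above the minimum at the reactant end of the path, in electronic energy at ωB97M-V/def2-TZVP//B3LYP-D3(BJ)/def2-SVP in the gas phase.

Where does the step lead? The closure has a -48.9 kcal/mol reaction energy between the minima at the two ends of the path, in electronic energy at ωB97M-V/def2-TZVP//B3LYP-D3(BJ)/def2-SVP in the gas phase. The step also has a -40.3 kcal/mol reaction energy between the minima at the two ends of the path, in electronic energy at B3LYP-D3(BJ)/def2-SVP in the gas phase.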